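The bonds to be made and broken are read from the labelled atoms of the reaction `C[C:7](=O)[C:8](=[O:5])[NH2:3]>>C[C:7](=O)[O+:5]=[C-:8][NH2:3]`. The class of this step gathers steps that start from one molecule, drawn from two public data sets and recomputed at one level, in each of which, as here, a carbon-oxygen bond forms and a carbon-carbon bond breaks. The sorting looks at the changing bonds and at which of them share an atom, at nothing beyond in the molecule; the members hold up to 9 non-hydrogen atoms. The reactant holds two adjacent carbonyl carbons. C7 is a ketone carbon: it carries a methyl group and an unlabelled oxygen joined by a double bond, and C8 is its third neighbour. C8 is the carbon of a primary amide, carrying the carbonyl oxygen O5 and the amino nitrogen N3, which bears two hydrogens. The bond that has to form is C7-O5, between the ketone carbon and the amide oxygen, two atoms that are linked in the reactant through C8. The bond that has to break is C7-C8, the link between the two carbonyl carbons. C7 is the atom shared by these two bonds: it exchanges C8 for O5 as a neighbour. At the saddle point C7, C8 and O5 form a three-membered ring, with N3 outside it. What is new in the product is the attachment of the acetyl unit to O5, which now bears two carbons, C7 and C8, and a formal positive charge. C8 has O5 and N3 as its sole neighbours and bears a formal negative charge. B3LYP-D3(BJ)/def2-SVP for energies, geometries and harmonic frequencies alike, an ideal gas at 298.15 K and 1 atm; in this class one molecule passes through the saddle point, and barriers count from the minimum at the reactant end of the path. A Gibbs free energy of activation adds to the electronic barrier the changes in zero-point energy, thermal enthalpy and, times minus the temperature, entropy. -0.8 kcal/mol: that is the correction of this step, whose barrier is 59.5 kcal/mol in electronic energy and 58.7 kcal/mol in free energy. Counted over 44 of the class's steps, the correction has a median of -2.0 kcal/mol; the middle four fifths reach from -2.9 kcal/mol to -1.0 kcal/mol; the step told here lies over that range. Taking 2.0 kcal/mol off the electronic barrier of each of these steps gave the one in free energy to within 1.0 kcal/mol in at least four cases in five: the margin to keep. The rule's answer for this step is 57.5 kcal/mol, the calculated barrier 58.7 kcal/mol; they part by 1.2 kcal/mol: outside the margin.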